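Two bonds have to be made and one broken in `C=[C:8]1O[C:2]1=O.C=[C:7]=[NH:9]>>C=[c:7]1[nH:9][c:2](=O)o[c:8]1=C`: C8-C7 and N9-C2 form, and C2-C8 breaks. The molecule on the left of the plus sign is a three-membered ring of C8, C2 and one oxygen. C2 also carries a carbonyl oxygen, and C8 carries a methylene group outside the ring. Its partner is an open chain: a methylene carbon double-bonded to C7, and C7 double-bonded to N9, which holds one hydrogen.

On the right of the arrow stands a five-membered ring, with C7, N9, C2, the old ring oxygen and C8 in that order around it. C2-C8 is lost, so the three-membered ring opens, and C7 and N9 fill the gap. Both methylene groups stay outside the new ring, one on C7 and one on C8. N9 keeps its hydrogen, and C2 keeps its carbonyl oxygen.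

The saddle point of this step and the minima on both sides were optimised at B3LYP-D3(BJ)/def2-SVP in gas phase. At the saddle point the reacting atoms form a ring of four atoms. Every other level here is a single point on those same structures.

A barrier from a paper comes with a level attached, and I read this one that way. How high is the barrier at the level of the structures? What does each other level give for the same saddle point? And how large is each shift?

To begin with the convention, energies are given in electronic energy at B3LYP-D3(BJ)/def2-SVP in the gas phase, unless something else is named, and a barrier is counted from the separated molecules. On that footing, the calculation arrives at a 35.9 kcal/mol barrier in electronic energy above the separated molecules at B3LYP-D3(BJ)/def2-SVP in the gas phase.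

The other levels come next, on the same structures. The saddle point carries a 40.4 kcal/mol barrier in electronic energy above the separated molecules at B3LYP/def2-SVP//B3LYP-D3(BJ)/def2-SVP in the gas phase. A second single point yields a 41.8 kcal/mol barrier in electronic energy above the separated molecules at M06-2X/def2-TZVP//B3LYP-D3(BJ)/def2-SVP in the gas phase. The third single point returns a 42.3 kcal/mol barrier in electronic energy above the separated molecules at ωB97M-V/def2-TZVP//B3LYP-D3(BJ)/def2-SVP in the gas phase.

Now the shifts, taken in that same order. In electronic energy in the gas phase, the change from B3LYP-D3(BJ)/def2-SVP to B3LYP/def2-SVP//B3LYP-D3(BJ)/def2-SVP raises the barrier, counted from the separated molecules, by 4.5 kcal/mol. Next, in electronic energy in the gas phase, the change from B3LYP-D3(BJ)/def2-SVP to M06-2X/def2-TZVP//B3LYP-D3(BJ)/def2-SVP raises the barrier, counted from the separated molecules, by 5.9 kcal/mol. For the remaining level, in electronic energy in the gas phase, the change from B3LYP-D3(BJ)/def2-SVP to ωB97M-V/def2-TZVP//B3LYP-D3(BJ)/def2-SVP raises the barrier, counted from the separated molecules, by 6.4 kcal/mol.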